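Which bonds have to be made and broken, and between which labelled atoms, in the step `C[C:5](=[CH2:1])[N-:2][N+:7]#[C:8]c1ccc(Br)cc1>>C[C:5]1=[N:2][N:7]=[C:8](c2ccc(Br)cc2)[CH2:1]1`?

As drawn, from left to right, this step is a 1,5-electrocyclisation of an N-vinyl nitrile imine.

The one bond to be made is C8-C1, and it joins the methylene end C1 to C8, the carbon that carries the para-bromophenyl group. The drawing shows no bond that has to be broken outright. The reactant `[CH2:1]=[C:5](C)[N-:2][N+:7]#[C:8]c1ccc(Br)cc1` is neutral overall and open-chain, and its reacting part is the five-atom chain C1, C5, N2, N7, C8, with a formal negative charge on N2 and a formal positive charge on N7. At one end of that chain the methylene carbon C1 is doubly bonded to C5, which also carries a methyl group. At the other end C8 is triply bonded to N7. The product `C[C:5]1=[N:2][N:7]=[C:8](c2ccc(Br)cc2)[CH2:1]1` carries no formal charges and holds the same five atoms in a single five-membered ring of three carbons and two nitrogens. C8-C1 closes that ring. C5-C1 drops to a single bond, and N2-C5 rises to a double bond. C8-N7 drops to a double bond.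

Each reaction energy is the difference between the reactant and the product, each at its lowest located minimum: what the product side has, less what the reactant side has; a single level serves throughout, B3LYP-D3(BJ)/def2-SVP in the gas phase, for geometries and harmonic frequencies too; throughout this class one molecule becomes another. This step's reaction energy is -40.8 kcal/mol in electronic energy and -39.3 kcal/mol with zero-point energy: a correction of +1.5 kcal/mol. Every vibration keeps some energy even at absolute zero, its zero-point energy; as many molecules leave as entered, and what changes is how stiff the vibrations are. Taking every class together, over 14,077 computed steps in which one molecule becomes another, none larger than 26 non-hydrogen atoms, around a median of 0.0 kcal/mol, four in five of the corrections lie from -0.9 kcal/mol to +1.8 kcal/mol; without a class to go by, the estimate is the electronic reaction energy itself, give or take 1.8 kcal/mol. +1.5 kcal/mol is the median correction of 133 counted steps of this one class; four in five of them lie from +1.2 kcal/mol to +1.7 kcal/mol; this step's own correction lies inside that range. The finer rule puts the reaction energy with zero-point energy of a further step of the class at its electronic reaction energy plus 1.5 kcal/mol, margin 0.3 kcal/mol (how far that range reaches from its median); such a margin covers the correction alone and says nothing of how accurate either reaction energy is. On this step the coarser rule adds nothing: -40.8 kcal/mol against -39.3 kcal/mol computed, 1.5 kcal/mol apart, inside the coarser rule's margin of 1.8 kcal/mol. With the class's median, -40.8 kcal/mol plus 1.5 kcal/mol, the estimate for this step, -39.3 kcal/mol, meets the computed value to the tenth; of the two the class's rule lands nearer. With the geometries unchanged, a better level, ωB97M-V/def2-TZVP, gives this step an electronic reaction energy of -52.2 kcal/mol.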